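What could a forecaster see here, and what not? It saw the reaction as drawn, `C[C:8](=O)[NH:6]/[CH:9]=[CH:5]\N>>C[C:8](=O)[CH:9]1[CH:5](N)[NH:6]1`, along with the list of bonds that change. It saw no energy, no length and no bond order from the calculation. The drawing itself is plain enough. On the left, N6 is bonded to the acetyl carbon C8 and to C9, C9 is double-bonded to C5, and C5 bears an amino group. On the right, N6, C9 and C5 make a three-membered ring, the acetyl group stands on C9, and the amino group stays on C5. So C8-C9 forms, N6-C5 forms, N6-C8 breaks, and C9-C5 drops to a single bond. What has to be known beyond that? Three things: what the step costs, how long the changing bonds are at the saddle point, and where on the path that point lies.

The forecaster reasoned, mistakenly, that the cis arrangement of the alkene would place N6 near C5, when in fact that distance is about the same in the cis and trans isomers. It argued that the ring closure should still be costly, since a planar amide nitrogen would become a pyramidal ring nitrogen. The loss of the amide linkage and its conjugation should add to that cost. The forecaster judged that the barrier should resemble those of forbidden-looking rearrangements and not those of simple additions. It guessed a single figure for that barrier. The forecaster pictured C8 as a bridging atom still partly attached to N6. It guessed a length for C8-C9 on that picture. N6-C5 should be somewhat advanced and not yet formed, since that motion was expected to be geometrically easy. It guessed a length for that bond too. The forecaster reasoned that the amide linkage would have to be largely broken before the new bonds took over. It concluded that the transition state would be central.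

A sceptic starts with the cost, and a cost needs a convention: what follows is electronic energy at ωB97M-V/def2-TZVP on geometries from B3LYP-D3(BJ)/def2-SVP in the gas phase wherever nothing else is named, with each barrier counted from the minimum at the reactant end of the path. The balance between the two ends of the path comes as a reaction energy in electronic energy between the minima at the two ends of the path at ωB97M-V/def2-TZVP//B3LYP-D3(BJ)/def2-SVP in the gas phase that comes to 26.0 kcal/mol. And the climb itself? The calculation gives a barrier in electronic energy above the minimum at the reactant end of the path at ωB97M-V/def2-TZVP//B3LYP-D3(BJ)/def2-SVP in the gas phase that comes to 82.8 kcal/mol. The blind forecast of 55.0 kcal/mol for the barrier in electronic energy above the minimum at the reactant end of the path at ωB97M-V/def2-TZVP//B3LYP-D3(BJ)/def2-SVP in the gas phase was 27.8 kcal/mol too low.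

Geometry is the next thing to pin down. How long is the forming bond to the acetyl carbon? The optimised structures have C8-C9 measuring 1.50 Å at the product end of the path and C8-C9 measuring 1.60 Å at the transition state. The forecast of 2.00 Å for C8-C9 was 0.40 Å too long.

The ring-closing bond needs the same two figures, and here the path gives N6-C5 measuring 1.45 Å at the product end of the path and N6-C5 measuring 2.22 Å at the transition state. The forecast of 1.90 Å for N6-C5 was 0.32 Å too short.

What of the bond that breaks? Its two computed values are N6-C8 measuring 1.38 Å at the reactant end of the path and N6-C8 measuring 1.53 Å at the transition state.

Lengths alone leave open how far each bond has changed, so a second measure is needed. The bond orders are of Wiberg's kind, in the IAO basis and the charges are IAO charges, at B3LYP-D3(BJ)/def2-SVP. The two forming bonds appear as C8-C9 with a bond order of 0.74 at the transition state and N6-C5 with a bond order of 0.20. The remaining pair appears as N6-C8 with a bond order of 0.78 and C9-C5 with a bond order of 1.10.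

Do the atoms of the ring closure carry a shift in charge? The nitrogen has a charge of -0.34 e on N6 at the reactant end of the path and a charge of -0.45 e on N6 at the transition state. Its partner carbon has a charge of -0.03 e on C5 at the reactant end of the path and a charge of 0.14 e on C5 at the transition state.

Which atoms move in the crossing itself? The motion comes with a single imaginary frequency of 479i cm-1. Of the stretching of the three forming and breaking bonds in the imaginary mode, N6-C5 makes up 52%. Of the stretching of the three forming and breaking bonds in the imaginary mode, C8-C9 makes up 22%, and of the stretching of the three forming and breaking bonds in the imaginary mode, N6-C8 makes up 26%.

How far has each bond come in its own change? C8-C9 has made 75% of its change in bond order at the transition state. N6-C5 has made 19% of its change in bond order. N6-C8 has made 34% of its change in bond order. The guess that the amide linkage would be largely broken first does not hold: the forming of C8-C9 runs ahead of the breaking of N6-C8. For the step as a whole, the calculation has a synchronicity of 0.62 at the transition state.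

Where, then, does the saddle point lie on the path? On average the three forming and breaking bonds stand at 43% of their change in bond order at the transition state. The blind forecast that the transition state would be central holds: this is a central transition state.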